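`[Pd+:1]([c:2]1c([nH]nc1C)C(=O)[NH:3]Cc1ccc(C(C)(C)C)cc1)(<-[OH:4][B-:5](O)([c:6]1ccc(cc1)F)[OH:7])<-[P:8](C)(c1ccccc1)C`

A: Around Pd1 sit a pyrazole ring through C2, a phosphine through P8 and a boronate through O4. Here is the step: `[Pd+:1]([c:2]1c([nH]nc1C)C(=O)[NH:3]Cc1ccc(C(C)(C)C)cc1)(<-[OH:4][B-:5](O)([c:6]1ccc(cc1)F)[OH:7])<-[P:8](C)(c1ccccc1)C>>[Pd:1](<-[OH:4][B:5](O)[OH:7])([c:6]1ccc(cc1)F)([c:2]1c(C([NH:3]Cc2ccc(cc2)C(C)(C)C)=O)[nH]nc1C)<-[P:8](C)(C)c1ccccc1`

B: Which phosphine is that?

A: P8 belongs to dimethylphenylphosphine. On B5 sit hydroxyl groups, O4 and O7 among them, and a fluorophenyl ring through C6. The pyrazole also carries a methyl group and an amide, whose nitrogen holds H3 and a benzyl group with a tert-butyl end.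

B: What happens to the fluorophenyl ring?

A: Pd1-C6 forms and C6-B5 breaks. The change drawn is a transmetalation from boron to palladium.

B: What else touches Pd1?

A: C6 already touches Pd1 at the start, though the drawing shows no bond between the two.

B: Where do the numbers come from?

A: Both energies and geometries were taken from OrbMol v2, a neural network potential.

B: Working blind from the drawing, the forecaster took Pd1 for a cationic centre whose ring through O4, B5 and C6 was already set up, and saw little reorganisation ahead. It reasoned that the electron-rich boronate would hand its aryl group readily to the electrophilic metal, with the fluorine only a minor drag on C6. It thought that ring strain and the aryl group landing opposite the phosphine kept a modest barrier from vanishing. It pictured C6 bridging Pd1 and B5 at the saddle point, with the bond to Pd1 well along, as the contact was short from the start, and the C6-B5 bond stretched but unbroken. It judged that B5 would then become neutral trigonal boric acid, held weakly through O4 opposite the strongly donating C2, with the amide hydrogen and the hydroxyl groups perhaps adding side contacts. It called the step clearly downhill, as a strong metal-aryl bond formed and the charge-separated ion pair was neutralised, though the weak hold on O4 limited the gain.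

A: The potential was trained to match ωB97M-V/def2-TZVPD. At the saddle point C6 stands opposite P8, and O4 opposite C2. Pd1-C6 measures 2.13 Å at the saddle point, against 2.33 Å in the first minimum and 2.04 Å in the second minimum. On the forming bond at the transition state the forecaster gave 2.17 Å, which is 0.04 Å too long. In the first minimum C6-B5 is 1.66 Å, at the transition state 2.01 Å. On the breaking bond at the saddle point the forecaster offered 1.87 Å, which is 0.14 Å too short.

B: What do the other bonds at the metal and at boron do?

A: Pd1-C2 runs from 1.97 Å through 1.98 Å at the saddle point to 1.98 Å. Pd1-P8 runs from 2.22 Å through 2.28 Å at the saddle to 2.36 Å. Pd1-O4 runs from 2.14 Å in the first minimum to 2.16 Å at the saddle. B5-O4 runs from 1.55 Å through 1.49 Å at the transition state to 1.41 Å. The angle C2-Pd1-C6 reads 93° in the transition structure, against 104° in the first minimum and 88° in the second minimum.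

B: What about the side contacts from the amide?

A: H3···O7 passes from 2.3 Å in the first minimum to 2.4 Å at the transition state and to 3.6 Å in the second minimum.

B: And the energies?

A: Counting starts at the starting minimum, in gas-phase electronic energy. The step makes a climb of 10.9 kcal/mol to the saddle point. The path began from one initial conformer. On the barrier the forecaster said 9.0 kcal/mol, which is 1.9 kcal/mol too low. The step ends 6.5 kcal/mol below its start. The second minimum faces a return barrier of 17.4 kcal/mol. The guess of -13.0 kcal/mol for the end minus the start turned out 6.5 kcal/mol too low. This is one step of the cycle, from a complex treated as already formed.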